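How far does the barrier of the step `CN(C)C(=O)[CH:9]=[N+:6]=[N-:5].FC(F)(F)[C:8]#[C:1]C(F)(F)F>>CN(C)C(=O)[C@@H:9]1[N:6]=[N:5][C:1](C(F)(F)F)=[C:8]1C(F)(F)F` differ from one level of theory to another on one set of optimised structures?

Two bonds have to be made, C9-C8 and N5-C1. Nothing is drawn as breaking outright, yet C9-N6 drops to a single bond, and the triple bond C8-C1 of the alkyne becomes a double bond in the ring. On the left, C9 carries a hydrogen and the dimethylamide group and is bonded to N6, which is bonded to the terminal N5; on the right, C8 and C1 each carry a trifluoromethyl group. In the product, C9, N6, N5, C1 and C8 make up a ring of five atoms. The step drawn here, read from left to right, is a 1,3-dipolar cycloaddition of a diazo compound to an alkyne.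

At the saddle point the reacting atoms form a ring of five atoms. The carbonyl group on C9 is s-cis, with its oxygen on the same side of its bond to C9 as the double bond C9-N6. The saddle point and the minima on both sides were optimised at B3LYP-D3(BJ)/def2-SVP, and every other level in this answer is a single point on those structures.

How high is the barrier at the level of the structures? What happens to it when the energies of the same structures are taken at another level? And what is the reaction energy at each of these levels?

The setting, unless another is named: electronic energy, B3LYP-D3(BJ)/def2-SVP, the gas phase, with a barrier measured from the separated molecules.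

The shifts come ahead of the barriers themselves. Two of the other levels share their basis set with the level of the structures, and they are taken in turn. For the first of them, from B3LYP-D3(BJ)/def2-SVP to PBE0-D3(BJ)/def2-SVP//B3LYP-D3(BJ)/def2-SVP the barrier, counted from the separated molecules, moves by 0.2 kcal/mol: the two values count as about the same; both barriers are in electronic energy in the gas phase. For the second, from B3LYP-D3(BJ)/def2-SVP to ωB97X-D/def2-SVP//B3LYP-D3(BJ)/def2-SVP the barrier, counted from the separated molecules, rises by 3.3 kcal/mol; both barriers are in electronic energy in the gas phase. The remaining level changes the basis set as well. Here, from B3LYP-D3(BJ)/def2-SVP to M06-2X/def2-TZVP//B3LYP-D3(BJ)/def2-SVP the barrier, counted from the separated molecules, rises by 6.3 kcal/mol; both barriers are in electronic energy in the gas phase.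

Now the barriers, beginning at the level of the structures. The calculation gives a barrier of 4.5 kcal/mol at B3LYP-D3(BJ)/def2-SVP in the gas phase, in electronic energy, above the separated molecules. Single-point energies on the same structures then yield a barrier of 4.3 kcal/mol at PBE0-D3(BJ)/def2-SVP//B3LYP-D3(BJ)/def2-SVP in the gas phase, in electronic energy, above the separated molecules. The next single point brings a barrier of 7.8 kcal/mol at ωB97X-D/def2-SVP//B3LYP-D3(BJ)/def2-SVP in the gas phase, in electronic energy, above the separated molecules. The remaining one comes out as a barrier of 10.8 kcal/mol at M06-2X/def2-TZVP//B3LYP-D3(BJ)/def2-SVP in the gas phase, in electronic energy, above the separated molecules.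

The reaction energy sets the ring product against the two separate starting molecules, and the levels keep their order. For the level of the structures there is a reaction energy of -55.3 kcal/mol at B3LYP-D3(BJ)/def2-SVP in the gas phase, in electronic energy, between the separate, relaxed molecules of the two sides. The next entry is a reaction energy of -63.4 kcal/mol at PBE0-D3(BJ)/def2-SVP//B3LYP-D3(BJ)/def2-SVP in the gas phase, in electronic energy, between the separate, relaxed molecules of the two sides. Then comes a reaction energy of -61.1 kcal/mol at ωB97X-D/def2-SVP//B3LYP-D3(BJ)/def2-SVP in the gas phase, in electronic energy, between the separate, relaxed molecules of the two sides. The remaining level gives a reaction energy of -51.5 kcal/mol at M06-2X/def2-TZVP//B3LYP-D3(BJ)/def2-SVP in the gas phase, in electronic energy, between the separate, relaxed molecules of the two sides.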